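`CC(=O)[C:6]1=[CH:2][C@H:8](c2ccccc2)[S:9](=O)(=O)[CH2:4]1>>CC(=O)[C:6](/[CH:2]=[CH:8]/c1ccccc1)=[CH2:4].O=[S:9]=O`

`CO[C:6]1=[CH:2][C@H:8](c2ccccc2)[S:9](=O)(=O)[CH2:4]1>>CO[C:6](/[CH:2]=[CH:8]/c1ccccc1)=[CH2:4].O=[S:9]=O`

One class holds both reactions shown: taken from left to right as drawn, either one is a cheletropic loss of sulfur dioxide from a 3-sulfolene to a diene.

Same in both members: the left-hand side is one molecule, a five-membered ring of four carbons and one sulfur. Going round it: C6, C2, C8, S9, C4, back to C6. S9 carries two oxygens, C8 carries a phenyl group and one hydrogen, C4 is a methylene carbon, and C2 and C6 share the ring's one double bond. The right-hand side is two molecules. One is sulfur dioxide: S9 with its two oxygens and no carbon. The other is an open chain of four carbons, running C4, C6, C2, C8, with the phenyl group on the C8 end and a methylene end at C4. Bond changes, told once for both: C8-S9 and C4-S9 break, and the ring is gone. C8-C2 rises to a double bond, C6-C4 rises to a double bond, and C2-C6 drops to a single bond. The one group that differs is the one on C6. The acetyl member has an acetyl group there, attached through its carbonyl carbon; the methoxy member has a methoxy group, attached through its oxygen. On each side of each reaction the group stands on C6, an atom whose own bonds to C2 and C4 change. C6 has no bond to S9; it is next to C4, which has one on the left-hand side, and two bonds away from C8.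

A reaction energy is, for both members, the difference between the separate, relaxed molecules of the two sides, left-hand side subtracted from right-hand side; a difference of 1.0 kcal/mol or less is too close to call; above that, the lower reaction energy is the more negative or less positive one; only the medium changes; the reaction energies stay electronic and at B3LYP-D3(BJ)/def2-SVP; reactants and products keep their gas-phase structures, and the solvent model is applied to these in a single-point calculation.

The acetyl member's reaction energy in the gas phase amounts to 6.7 kcal/mol, the methoxy member's to 4.4 kcal/mol; the difference comes to 2.3 kcal/mol, and the lower value belongs to the methoxy member.

In a conductor-like polarizable continuum model of acetonitrile the acetyl member shows a reaction energy of 10.1 kcal/mol, the methoxy member one of 7.0 kcal/mol, so that the methoxy member lies 3.1 kcal/mol lower.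

The difference, the methoxy member's reaction energy less the acetyl member's, is what a formal exchange would cost or give: the methoxy member's reaction forwards together with the acetyl member's backwards.

As the medium changes, the acetyl member's reaction energy shifts by +3.4 kcal/mol, the methoxy member's by +2.6 kcal/mol; with its sign, the difference is -2.3 kcal/mol before and -3.1 kcal/mol after the change, 0.8 kcal/mol apart.

From 285 reactions of this class 365 pairs were formed and counted: a pair's difference changes by a median of 0.5 kcal/mol, against 3.2 kcal/mol for a reaction energy alone, both as sizes; in eight pairs out of ten the change is 0.9 kcal/mol or less; ranking is possible in the gas phase for 269 pairs: in the conductor-like model of acetonitrile the ranking comes out the same in 258, opposite in none, too close to call in 11; this pair was itself counted.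

For a pair of the class that was not counted, the difference in the gas phase is kept as the estimate in the conductor-like model of acetonitrile, with 0.9 kcal/mol either way covering eight cases out of ten; of the 269 ranked pairs the ranking survives in 258; single reaction energies are shifted at least twice as much, 3.2 kcal/mol against 0.5 kcal/mol in the median; what is measured is the change of medium, not the error of the continuum model.

In this pair the difference changes by 0.8 kcal/mol, within the rule's 0.9 kcal/mol; the methoxy member stays the lower member, in the gas phase and in the conductor-like model of acetonitrile.

How often such an estimate holds was counted on some computed cases of the class; for further cases it may hold less often.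

The gas-phase reaction energies are better taken from ωB97M-V/def2-TZVP, which on the same geometries gives +16.3 kcal/mol for the acetyl member and +14.2 kcal/mol for the methoxy member.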